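Begin at the reactant end of the path, where no bond has started to change, and take nothing from a name alone. Two molecules stand there, and the change as drawn is `C[N:8]=[C:1]=Nc1ccccn1.C[C:9](=[O:7])[OH:2]>>C[NH:8]/[C:1](=N/c1ccccn1)[O:7][C:9](C)=[O:2]`. As drawn, from left to right, this step is an addition of a carboxylic acid to a carbodiimide over a ring of six, giving the O-acylisourea.

Look at the atoms one by one. In `C[N:8]=[C:1]=Nc1ccccn1`, C1 stands between two nitrogens and is doubly bonded to both: N8, which carries a methyl group, and a second nitrogen, which carries the ring. In `C[C:9](=[O:7])[OH:2]`, C9 carries a methyl group, O7 by a double bond and O2 by a single bond, and H2 sits on O2. The labels tell which atoms must meet. H2 leaves O2 for N8, so O2-H2 breaks and N8-H2 forms. O7 attaches to C1, so C1-O7 forms. Read against `C[NH:8]/[C:1](=N/c1ccccn1)[O:7][C:9](C)=[O:2]`, the drawing asks for more: N8-C1 drops to a single bond, O7-C9 drops to a single bond, and C9-O2 rises to a double bond. The oxygen that gave up H2 is now the carbonyl oxygen, and the one that was doubly bonded links C9 to C1.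

Three bonds are drawn as forming or breaking, and the drawing gives them no order. Nor does it give a height. Numbers have to come in here. From now on, energies are given in electronic energy at B3LYP-D3(BJ)/def2-SVP in the gas phase and a barrier is counted from the complex of the two partners, unless something else is named. Charges are IAO charges and bond orders are Wiberg bond orders in the IAO basis.

How high does the path climb between its two ends? The calculation gives a barrier that comes to 14.8 kcal/mol above the complex of the two partners, in electronic energy at B3LYP-D3(BJ)/def2-SVP in the gas phase. Beside it stands a barrier that comes to 17.5 kcal/mol above the complex of the two partners, in electronic energy at ωB97M-V/def2-TZVP//B3LYP-D3(BJ)/def2-SVP in the gas phase.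

Is the transition state early or late? Early or late is judged here by the bond orders: on average the three forming and breaking bonds have come 45% of their way at the transition state (early under 40%, late over 60%), which makes it central; the place on the way, in per cent of the stretch, is a second measure. And where, as a place on the way, does it lie? 38% of the stretch of the path in which the bonds change lies before the transition state. The path runs in one stage.

Do N8-H2, O2-H2 and C1-O7 change together, or one after the other? Along the path O2-H2 and N8-H2 change together, and along the path C1-O7 lags behind N8-H2. By how much, as a place along the stretch? N8-H2 reaches half of its change at 37% of the stretch of the path in which the bonds change, and C1-O7 reaches half of its change at 55% of that stretch.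

Now follow H2 along the path. Is it held by N8 or by O2, and how close has O7 come to C1? Once 50% of the stretch of the path in which the bonds change lies behind, the electronic energy at B3LYP-D3(BJ)/def2-SVP in the gas phase has come to 12.6 kcal/mol above the complex of the two partners; N8-H2 measures 1.07 Å (bond order 0.68), C1-O7 measures 1.92 Å (0.41), O2-H2 measures 1.50 Å (0.19).

How short is C1-O7 further along the path, and what remains of O2-H2? Once 96% of that stretch lies behind, the energy has come to -2.6 kcal/mol; N8-H2 measures 1.02 Å (bond order 0.80), C1-O7 measures 1.45 Å (0.86), O2-H2 measures 1.70 Å (0.09).

A caution: the point at 96% of that stretch is not the path's end: its energy stands 5.3 kcal/mol above the minimum at the product end of the path. The step as drawn comes out with a reaction energy of -7.9 kcal/mol between the minima at the two ends of the path, in electronic energy at B3LYP-D3(BJ)/def2-SVP in the gas phase.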